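`FC(F)(F)[C:8]#[N+:9][O-:3].C[C:6](F)=[CH2:2]`

Before any figure is quoted for this step, it pays to ask what is being counted. Begin with the ring: the reacting atoms C8, N9, O3, C6 and C2 close a ring of five atoms at the transition state. Three of them come from `FC(F)(F)[C:8]#[N+:9][O-:3]`, where C8 bears the trifluoromethyl group and O3 carries the formal negative charge beside the positive N9. The other two come from `C[C:6](F)=[CH2:2]`, where C6 holds a methyl group and a fluorine and C2 is the methylene end. Two bonds form: C8-C2 forms, and O3-C6 forms. As drawn, C8-N9 goes from triple to double, and C2-C6 drops to a single bond. The outcome is `C[C@@:6]1(F)[O:3][N:9]=[C:8](C(F)(F)F)[CH2:2]1`, a five-membered ring in which the fluorine and the methyl group share the carbon next to oxygen.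

How high is the saddle point? That question cannot be answered until three others are settled. Height above what? In which kind of energy? By which method, on whose geometry? The convention has to be fixed once: barriers are counted from the separated molecules; unless something else is named they are given in electronic energy, in the gas phase, at ωB97M-V/def2-TZVP//B3LYP-D3(BJ)/def2-SVP.

With that settled, the calculation gives a 12.4 kcal/mol barrier in electronic energy above the separated molecules at ωB97M-V/def2-TZVP//B3LYP-D3(BJ)/def2-SVP in the gas phase.

Is this the only answer the same saddle point allows? The geometries can be kept and the energy evaluated anew, and then each method has its own reply. What does each one do to the value obtained at the geometry's own level? Keeping the functional and changing the basis comes to this: set against B3LYP-D3(BJ)/def2-SVP, B3LYP-D3(BJ)/def2-TZVP//B3LYP-D3(BJ)/def2-SVP raises the barrier, counted from the separated molecules, by 2.9 kcal/mol, both in electronic energy in the gas phase. Next, with another functional, set against B3LYP-D3(BJ)/def2-SVP, M06-2X/6-31G(d)//B3LYP-D3(BJ)/def2-SVP raises the barrier, counted from the separated molecules, by 3.3 kcal/mol, both in electronic energy in the gas phase. For a third, set against B3LYP-D3(BJ)/def2-SVP, ωB97X-D/def2-SVP//B3LYP-D3(BJ)/def2-SVP raises the barrier, counted from the separated molecules, by 3.6 kcal/mol, both in electronic energy in the gas phase. Side by side, with the saddle point and the minima on both sides kept as optimised at B3LYP-D3(BJ)/def2-SVP, the barrier in electronic energy above the separated molecules in the gas phase comes to 7.1 kcal/mol at B3LYP-D3(BJ)/def2-SVP, 10.0 kcal/mol at B3LYP-D3(BJ)/def2-TZVP, 10.5 kcal/mol at M06-2X/6-31G(d), 10.7 kcal/mol at ωB97X-D/def2-SVP and 12.4 kcal/mol at ωB97M-V/def2-TZVP.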